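`[C:2]1([CH2:4][C@H]2CN(c3cc(-c4cc(cc(OC(F)F)c4)F)ccc3O2)S(c2cccc(c2)C(F)(F)F)(=O)=O)([C:1](O)=O)[CH2:3][CH2:7][O:8][CH2:5][CH2:6]1`

On C2 sit a carboxylic acid, through C1, and a methylene, C4, which leads to a fused ring system holding a sulfonamide nitrogen. That sulfonamide carries a trifluoromethylphenyl group, and the fused benzene ring carries a further aryl ring with fluorine and difluoromethoxy groups. All of that hangs from C4, well away from O8. How high is the climb for the ring that holds these groups?

`[C:2]1([CH2:4][C@H]2CN(c3cc(-c4cc(cc(OC(F)F)c4)F)ccc3O2)S(c2cccc(c2)C(F)(F)F)(=O)=O)([C:1](O)=O)[CH2:3][CH2:7][O:8][CH2:5][CH2:6]1`

No bond forms or breaks here, and the start and end share this one drawing. Walk the labels round the ring: C6-C5-O8-C7-C3-C2, and C2 bonds back to C6. It is a saturated ether ring with O8 opposite C2, the quaternary carbon. The motion is a tetrahydropyran ring passing out of its chair. C1 on C2 is equatorial and C4 on C2 is axial in the starting chair. The source of both energies and geometries is OrbMol v2 (a neural network potential).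

The forecaster began from the plain ether ring, with its familiar climb to the crest and its twist-boat well above the chair. The forecaster judged that the shorter carbon-oxygen bonds softened the torsions around O8 but also drew the axial hydrogens on C5 and C7 toward the axial group across the ring. C4 pressed against those hydrogens, though its bulk could rotate outward, while the equatorial acid sat comfortably. Leaving the chair relieved that pressure, which raised the start a little and ought to trim both the barrier and the end energy. Against this, the forecaster weighed the geminal pair on C2, which resisted angle and torsion changes and might eclipse at the crest, giving back part of the relief. In the twist-boat the acid could lean toward O8 and perhaps form a weak internal hydrogen bond, a modest extra help. The forecaster therefore settled on a barrier and an end energy each a little below those of the plain ring.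

Now for what the calculation found. From the chair the ring goes over to a twist-boat. The total pucker of the ring is 0.56 Å in the chair, 0.58 Å at the top of the barrier and 0.76 Å in the twist-boat. Barriers count from the starting minimum, as gas-phase electronic energy. Taking the barrier first, the ring pays a climb of 9.3 kcal/mol to the saddle point. A single starting conformer lies behind the barrier. For the barrier the guess stood at 9.8 kcal/mol, 0.5 kcal/mol too high. Then comes the end of the step. Counted from the start, the final form is 4.7 kcal/mol higher. For end minus start the forecast stood at 4.5 kcal/mol, 0.2 kcal/mol too low. The final form then faces a return barrier of 4.6 kcal/mol. The potential imitates ωB97M-V/def2-TZVPD. Keep the limits of this answer in view as well. A chair with an axial group need not be the lower of the ring's two chairs. The inverted chair lies beyond this step and was left out.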